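`C/C(CO)=C\Cc1c([c:2]c(OC[CH:7]=[CH2:9])c(=O)cc1)C(C)C`

How far apart do C9 and C2 stand at the transition state of this step, and how large is the barrier? We put the structures on the board: `C/C(CO)=C\Cc1c([c:2]c(OC[CH:7]=[CH2:9])c(=O)cc1)C(C)C>>c1(c([c:2]2c(OC[CH:7][CH2:9]2)c(=O)cc1)C(C)C)C/C=C(/CO)C`. What happens here is a closure of a six-membered ring by an aryl radical onto an allyl group.

We read the left side together. The seven-membered carbon ring carries a ketone, an isopropyl group, an ether oxygen and an alkenyl side chain with a hydroxymethyl group. C2 bears no hydrogen, carries the radical centre, and sits between the carbon with the isopropyl group and the carbon with the oxygen. From that oxygen we count a methylene group, then C7, then the terminal carbon C9. On the right side, C9 is bonded to C2 and C7 carries the radical centre.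

So what has to change? C9-C2 forms, and C9-C7 drops to a single bond. The ketone and the side chain are drawn alike on both sides. Does the isopropyl group beside C2 have any say in the height of the barrier? We leave that open on the board.

We take the double bond of the allyl group and note that the computation yields C9-C7 at 1.32 Å at the start of the path. Now the central question: how close are the two carbons at the saddle point? The optimised structure shows C9-C2 at 2.25 Å in the transition state, beside C9-C7 of length 1.35 Å at the saddle. And in the new ring? We find C9-C2 at 1.53 Å at the product end, beside C9-C7 of length 1.49 Å at the product end of the path.

Now for the energies, with our convention on the board: gas-phase free energy (298 K, 1 atm, low modes after Grimme) is meant, counted from the reactant-side minimum. Behind both energies and geometries stands OrbMol v2 (a neural network potential). For this step the calculation returns a barrier of 14.8 kcal/mol. And where does the step finish? We write down a -15.0 kcal/mol reaction energy, between the minima at either end. One initial conformer lies behind the barrier. The potential aims to copy ωB97M-V in def2-TZVPD.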